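The forecaster thought at once of a four-centre fragmentation when it saw `C=[C:5](O)[C:3](=O)[NH:1]C` set beside `C[N:1]=[C:3]=O` and `C=[CH:5]O`. As drawn, the amide hydrogen H1 sits on N1, and N1 is bonded to the carbonyl carbon C3, which in turn carries the enol carbon C5. For the products to come apart, N1-H1 breaks, C3-C5 breaks and C5-H1 forms, and the four reacting atoms close a ring of four atoms at the saddle point.

The forecaster reasoned that a hydrogen shared between two centres at a sharp angle should be costly. It argued that cutting a carbon-carbon single bond would add to the price. The forecaster thought that the cumulated double bonds of the methyl isocyanate product would soften the cost. It reasoned too that the enol fragment would need no great reorganisation, since its hydroxyl and vinyl groups already exist in the starting amide. In the forecaster's view the hydroxyl group on C5 should let that carbon tolerate some negative charge, which it thought would help the hydrogen to land. Weighing these, the forecaster guessed a barrier that would still stand as a real obstacle. For the geometry, it pictured C3-C5 as stretched but still connected, and it expected H1 to be roughly midway in its transfer to C5. The forecaster concluded that the transition state would be central.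

Now to the optimised saddle point, starting with the hydrogen. The new bond to carbon appears as C5-H1 at 1.30 Å at the transition state, against C5-H1 at 1.10 Å at the product end of the path. For this distance, the blind forecast of 1.45 Å for C5-H1 at the transition state came out 0.15 Å too long, which counts as a hit. The bond that H1 leaves shows N1-H1 at 1.43 Å, set against N1-H1 at 1.01 Å at the reactant end of the path. The carbon-carbon bond comes next: the calculation finds C3-C5 at 1.85 Å at the transition state, where the amide started with C3-C5 at 1.52 Å at the reactant end of the path. The blind forecast of 2.05 Å for C3-C5 at the transition state came out 0.20 Å too long.

How far has each bond come? A word on terms: by bond order is meant the Wiberg bond order in the IAO basis, by charge the IAO charge, at B3LYP-D3(BJ)/def2-SVP. On that scale C5-H1 stands at 47% of its change in bond order at the transition state, and C3-C5 stands at 50% of its change in bond order. For the nitrogen-hydrogen bond, N1-H1 stands at 65% of its change in bond order. Over the set, on average the three forming and breaking bonds stand at 54% of their change in bond order. The bond between nitrogen and the carbonyl carbon has an N1-C3 bond order of 1.50. As to where the saddle point lies along the way, the blind forecast that the transition state would be central holds: the transition state is central.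

That leaves the height of the climb. The convention for the energies: barriers are counted from the minimum at the reactant end of the path; unless something else is named they are given in electronic energy, in the gas phase, at ωB97M-V/def2-TZVP//B3LYP-D3(BJ)/def2-SVP. Between the two ends of the path there is a reaction energy in electronic energy between the minima at the two ends of the path at ωB97M-V/def2-TZVP//B3LYP-D3(BJ)/def2-SVP in the gas phase that comes to 11.6 kcal/mol. Two other functionals can be asked as well; one yields a barrier in electronic energy above the minimum at the reactant end of the path at B3LYP-D3(BJ)/def2-SVP in the gas phase that comes to 77.6 kcal/mol. The other has a barrier in electronic energy above the minimum at the reactant end of the path at M06-2X/def2-TZVP//B3LYP-D3(BJ)/def2-SVP in the gas phase that comes to 81.0 kcal/mol. The reference treatment arrives at a barrier in electronic energy above the minimum at the reactant end of the path at ωB97M-V/def2-TZVP//B3LYP-D3(BJ)/def2-SVP in the gas phase that comes to 80.5 kcal/mol. On the height, the blind forecast of 56.0 kcal/mol for the barrier in electronic energy above the minimum at the reactant end of the path at ωB97M-V/def2-TZVP//B3LYP-D3(BJ)/def2-SVP in the gas phase came out 24.5 kcal/mol too low.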